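`N#CC[N:8]=[N+:1]=[N-:2].COC(=O)[C:3]1=[CH:5]C(=O)C=CC1=O`

The ring in which the bonds change holds five atoms, N8, N1, N2, C3 and C5, and the reaction as drawn shows where each one stands: `N#CC[N:8]=[N+:1]=[N-:2].COC(=O)[C:3]1=[CH:5]C(=O)C=CC1=O>>COC(=O)[C@@:3]12C(=O)C=CC(=O)[C@@H:5]1[N:8](CC#N)[N:1]=[N:2]2`. The step drawn here, read from left to right, is a 1,3-dipolar cycloaddition of an azide to an alkene. N8, N1 and N2 make up the azide chain, and N8 also carries the cyanomethyl group. C3 and C5 share a double bond in a six-membered ring that also holds two ketone carbonyl groups and a second carbon-carbon double bond. C3 bears the methyl ester group, and C5 bears one hydrogen. Two bonds form, N8-C5 and N2-C3. C5-C3 drops to a single bond, and N8-N1 drops to a single bond. The optimised saddle point is s-cis: the non-reacting exocyclic carbonyl group on C3 has its oxygen on the same side of its bond to C3 as the double bond C5-C3.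

How high does this saddle point lie? From which starting point is that height counted, and how far does the number move when other levels are applied to the same geometries? For the energies of this step, here the level is ωB97M-V/def2-TZVP//B3LYP-D3(BJ)/def2-SVP in the gas phase, energies are told in electronic energy and a barrier is measured from the separated molecules, save where something else is named. The saddle point stands at a barrier of 11.9 kcal/mol above the separated molecules, in electronic energy at ωB97M-V/def2-TZVP//B3LYP-D3(BJ)/def2-SVP in the gas phase.

A pair of partners offers a further starting point, the complex that they form at the reactant end of the path. That minimum gives a barrier of 18.9 kcal/mol above the complex of the two partners, in electronic energy at ωB97M-V/def2-TZVP//B3LYP-D3(BJ)/def2-SVP in the gas phase. The distance between the two starting points can also be stated for the method that produced the geometries. Counted from the complex of the two partners the barrier in electronic energy at B3LYP-D3(BJ)/def2-SVP in the gas phase is 9.6 kcal/mol higher than counted from the separated molecules. The depth of the complex is no sharp number here: in a double-zeta basis close partners borrow each other's basis functions, and that lowers both the complex and the transition state by a few kcal/mol against the separated molecules.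

The next question concerns the method applied to the fixed structures. With the saddle point and the minima on both sides kept as optimised at B3LYP-D3(BJ)/def2-SVP, the barrier in electronic energy above the separated molecules in the gas phase comes to 5.7 kcal/mol at B3LYP-D3(BJ)/def2-SVP, 14.5 kcal/mol at M06-2X/def2-TZVP, 4.8 kcal/mol at PBE0-D3(BJ)/def2-SVP, 15.4 kcal/mol at ωB97X-D/def2-TZVP and 11.9 kcal/mol at ωB97M-V/def2-TZVP. Each of three methods can then be set against the one that produced the geometries. From B3LYP-D3(BJ)/def2-SVP to M06-2X/def2-TZVP//B3LYP-D3(BJ)/def2-SVP the barrier, counted from the separated molecules, rises by 8.8 kcal/mol; both barriers are in electronic energy in the gas phase. In the second comparison, from B3LYP-D3(BJ)/def2-SVP to ωB97X-D/def2-TZVP//B3LYP-D3(BJ)/def2-SVP the barrier, counted from the separated molecules, rises by 9.7 kcal/mol; both barriers are in electronic energy in the gas phase. In the third comparison, from B3LYP-D3(BJ)/def2-SVP to PBE0-D3(BJ)/def2-SVP//B3LYP-D3(BJ)/def2-SVP the barrier, counted from the separated molecules, moves by 0.9 kcal/mol: the two values count as about the same; both barriers are in electronic energy in the gas phase.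

Where does the step lead? The product `COC(=O)[C@:3]12[N:2]=[N:1][N:8](CC#N)[C@H:5]1C(=O)C=CC2=O` holds a new five-membered ring of N8, N1, N2, C3 and C5, joined to the six-membered ring through C5-C3. The step has a reaction energy that comes to -17.7 kcal/mol between the minima at the two ends of the path, in electronic energy at ωB97M-V/def2-TZVP//B3LYP-D3(BJ)/def2-SVP in the gas phase. The path shows a reaction energy that comes to -12.2 kcal/mol between the minima at the two ends of the path, in electronic energy at B3LYP-D3(BJ)/def2-SVP in the gas phase.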